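Start with the groups you can read off the drawing: a methyl group on the nitrogen at one end of the chain, a para-bromophenyl group on the carbon at the other end. Here is the step: `C/[N:2]=[CH:3]/[CH-:6][N+:1]#[C:8]c1ccc(Br)cc1>>C[n:2]1[cH:3][cH:6][n:1][c:8]1-c1ccc(Br)cc1`. As drawn, from left to right, this step is a ring closure of a C-imidoyl nitrile ylide to an imidazole. What do you have on the left? An open chain of five heavy atoms: N2, C3, C6, N1, C8. N2 carries the methyl group and is double-bonded to C3. C3 bears one hydrogen and is joined to C6, which bears one hydrogen and the formal negative charge. C6 is attached to N1, the atom with the formal positive charge, and N1 is triple-bonded to C8. Which atoms must meet? The two chain ends: the new bond C8-N2 forms. And the bonds between them? C3-N2 drops to a single bond, C6-C3 rises to a double bond, and the triple bond C8-N1 becomes a double bond. On the right you have a neutral five-membered ring in which N2 bears the methyl group and C8 the para-bromophenyl group.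

Barriers from the reactant at its lowest located minimum, in electronic energy, in the gas phase, on geometries optimised at B3LYP-D3(BJ)/def2-SVP. At B3LYP-D3(BJ)/def2-SVP this step's barrier is 2.0 kcal/mol, at ωB97M-V/def2-TZVP 2.6 kcal/mol: a move by +0.6 kcal/mol. Eight of ten of the 77 steps of its class computed alike show a move between -1.1 kcal/mol and +1.0 kcal/mol, with a median of -0.5 kcal/mol: this step lies inside that span. The class's median move, -0.5 kcal/mol, is slight, and the allowance is what counts; what carries over to a next step computed alike is the barrier at B3LYP-D3(BJ)/def2-SVP plus the class's median, with an allowance of 1.5 kcal/mol, as an estimate of the barrier at ωB97M-V/def2-TZVP: no fewer than eight of ten counted steps lay within the allowance. Taken as it is, this step's barrier at B3LYP-D3(BJ)/def2-SVP misses the one at ωB97M-V/def2-TZVP by 0.6 kcal/mol; the sum comes to 1.5 kcal/mol with the median, 1.1 kcal/mol away: within the allowance; for this one step adding the median widens the miss. The 77 steps counted include this step.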